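Take the reaction as drawn and read off which groups sit on or next to the reacting atoms: `COC(=O)[c:9]1c(=O)o[cH:7][cH:3][cH:5]1.C/[CH:1]=[CH:6]/CO>>COC(=O)[C@@:9]12C(=O)O[C@@H:7]([CH:3]=[CH:5]1)[C@H:6](CO)[C@H:1]2C`. The step drawn here, read from left to right, is a Diels-Alder reaction of a 2-pyrone with an alkene. What sits on C9? The ester group, and beside it in the ring the lactone carbonyl carbon; C9 carries no hydrogen. And C7, at the other end of the diene? It bears one hydrogen and is bonded to the ring oxygen. Between these two ends lie C5 and C3, each with one hydrogen. The double bonds of the diene are C9-C5 and C3-C7. In the alkene, C1 carries a methyl group and C6 a hydroxymethyl group, drawn trans across the double bond C1-C6. Which bonds change? Two bonds form: C9-C1 closes at one end of the diene and C7-C6 at the other. The methyl-bearing carbon thus joins the ester-bearing carbon, and the hydroxymethyl-bearing carbon joins the carbon next to the ring oxygen. C9-C5 drops to a single bond, C3-C7 drops to a single bond, and C1-C6 drops to a single bond, while C5-C3 rises to a double bond. What is new in the product? A six-membered carbocycle of C9, C5, C3, C7, C6 and C1, bridged across C9 and C7 by the lactone unit, with four carbon neighbours now on C9. Measured from the separated molecules, the two barriers share one level, B3LYP-D3(BJ)/def2-SVP in the gas phase, which also gave geometries and harmonic frequencies; in this class two molecules meet at the saddle point. To the electronic barrier is added the change in zero-point energy, the energy that a molecule's vibrations keep even at absolute zero. The electronic barrier of this step, 10.7 kcal/mol, becomes 12.4 kcal/mol with zero-point energy: the correction amounts to +1.7 kcal/mol. The class is counted over 180 steps: their median correction is +1.5 kcal/mol, and four in five of them fall between +1.3 kcal/mol and +1.7 kcal/mol; the step told here lies at the upper end of that range. The rule to carry over: electronic barrier plus 1.5 kcal/mol gives the barrier with zero-point energy, within 0.2 kcal/mol for at least four in five counted steps. Here: 10.7 kcal/mol plus 1.5 kcal/mol makes 12.2 kcal/mol, against 12.4 kcal/mol computed: 0.2 kcal/mol apart, inside the margin.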